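`O=S(c1ccc(F)cc1)(=O)[C@]1(c2ccc(C(C(F)(F)F)(F)C(F)(F)F)cc2)CN([C:1]([C@:2]2([CH2:6]CC)[CH2:9][CH2:5][C@H:8]([CH2:4][CH2:7]2)[C:3](O)=O)=O)CC1`

A: The atoms that move are C2-C7-C4-C8-C5-C9, a ring of carbons inside this molecule: `O=S(c1ccc(F)cc1)(=O)[C@]1(c2ccc(C(C(F)(F)F)(F)C(F)(F)F)cc2)CN([C:1]([C@:2]2([CH2:6]CC)[CH2:9][CH2:5][C@H:8]([CH2:4][CH2:7]2)[C:3](O)=O)=O)CC1`

B: What happens here is a cyclohexane ring moving out of its chair.

A: C2 holds the propyl chain through C6 and the amide through C1, whose nitrogen belongs to a pyrrolidine ring bearing an aryl group and an arylsulfonyl group on one carbon. C8, across the ring, holds the acid carbon C3. C6 on C2 is equatorial, C1 on C2 is axial and C3 on C8 is axial in the starting chair.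

B: A chair with an axial group need not be the lower of the ring's two chairs. A chair stands at the start and a twist-boat at the end.

A: Both energies and geometries come from the neural network potential OrbMol v2. Before any energy came out, a forecaster saw the drawing and the motion alone.

B: The forecaster started from the bare ring, with its climb to a crest and its twist-boat well above the chair, and asked how the substituents shifted both values. It placed C2 and C8 across the ring from each other, with the amide carbon C1 and the acid carbon C3 pointing to opposite faces, each meeting ring hydrogens in mild contacts that the twist-boat partly relieved, and it took this relief to pull the end of the step down a little. It gave the acid only a modest share, as that group could turn its plane away, and it let the large aryl and sulfonyl groups on the pyrrolidine simply rotate, far from the ring. With the two groups on opposite faces, it ruled out any stabilising internal hydrogen bond between them in the twist-boat. It then charged the propyl chain at C6 a small gauche penalty in its new intermediate position, which partly cancelled the relief. For the crest, it weighed the resistance of the quaternary centre C2 to flattening against the strained chair start, and it kept the barrier near the parent value, perhaps slightly lower.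

A: Here is the calculation. Values are gas-phase electronic energy, counted from the first minimum, except where stated. The ring crosses a barrier of 9.3 kcal/mol in electronic energy. One starting conformer underlies the barrier.

B: Thermal terms give 9.6 kcal/mol as the free energy of activation at 298 K (Grimme's treatment of low modes). The step ends 4.8 kcal/mol above its start in electronic energy. In free energy at 298 K, the end minus the start is 4.4 kcal/mol. The twist-boat faces a return barrier of 4.5 kcal/mol in electronic energy. The ring's puckering amplitude goes from 0.55 Å in the chair to 0.57 Å at the top of the barrier and to 0.76 Å in the twist-boat.

A: The potential imitates ωB97M-V in def2-TZVPD. Against that calculation stand the forecaster's two calls. On the barrier in electronic energy the forecaster gave 10.0 kcal/mol, which is 0.7 kcal/mol too high. On end minus start in electronic energy the forecaster gave 4.5 kcal/mol, which is 0.3 kcal/mol too low.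

B: The opposite chair lies beyond this step and was not computed.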